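In `COCc1ccc[c:4]([O:1][C:9](C)=[S:5])c1` the ring carbon C4 carries O1, and O1 is bonded to C9. C9 bears a methyl group and a double bond to S5, so sulfur stands three bonds away from C4. A methoxymethyl group stands meta to C4 on the six-membered ring. The step as drawn is `COCc1ccc[c:4]([O:1][C:9](C)=[S:5])c1>>COCc1ccc[c:4]([S:5][C:9](C)=[O:1])c1`. As drawn, from left to right, this step is a 1,3 shift of an aryl group from oxygen to sulfur in O-aryl thiono compounds. Across this step C4-S5 forms and C4-O1 breaks; O1-C9 rises to a double bond, and C9-S5 drops to a single bond.

How high is the saddle point that separates the two structures? What becomes of that height when the kind of energy changes, and from which minimum is it counted? Each number below belongs to one and the same saddle point; the accounting is what differs. What follows is electronic energy at ωB97M-V/def2-TZVP on geometries from B3LYP-D3(BJ)/def2-SVP in the gas phase, with each barrier counted from the reactant at its lowest located minimum, wherever nothing else is named. On this footing the step has to pass a barrier that comes to 43.8 kcal/mol in electronic energy above the reactant at its lowest located minimum at ωB97M-V/def2-TZVP//B3LYP-D3(BJ)/def2-SVP in the gas phase.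

Bare electronic energy is the start of a ladder of corrections. Zero-point energy is the next rung, and there the calculation places a barrier that comes to 42.0 kcal/mol in electronic energy with zero-point energy above the reactant at its lowest located minimum at ωB97M-V/def2-TZVP//B3LYP-D3(BJ)/def2-SVP in the gas phase. Enthalpy comes next, with a barrier that comes to 42.0 kcal/mol in enthalpy above the reactant at its lowest located minimum at ωB97M-V/def2-TZVP//B3LYP-D3(BJ)/def2-SVP in the gas phase. The same comparison also exists as a direct shift. At B3LYP-D3(BJ)/def2-SVP in the gas phase, enthalpy in place of electronic energy lowers the barrier, counted from the reactant at its lowest located minimum, by 1.8 kcal/mol.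

The next rung is the quantity of activation that enters the rate constant in transition-state theory: the difference between the transition state and the reactant at a given temperature, with all thermally populated states weighed in. The harmonic treatment gives the step a barrier that comes to 42.3 kcal/mol in free energy (harmonic, 1 atm) above the reactant at its lowest located minimum at ωB97M-V/def2-TZVP//B3LYP-D3(BJ)/def2-SVP in the gas phase. The low modes are the next setting, and their treatment after Grimme gives a barrier that comes to 42.1 kcal/mol in free energy (low modes after Grimme, 1 atm) above the reactant at its lowest located minimum at ωB97M-V/def2-TZVP//B3LYP-D3(BJ)/def2-SVP in the gas phase. This comparison also exists as a shift. At B3LYP-D3(BJ)/def2-SVP in the gas phase, free energy (low modes after Grimme, 1 atm) in place of electronic energy lowers the barrier, counted from the reactant at its lowest located minimum, by 1.7 kcal/mol.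

The standard state is the final setting to change. With harmonic modes the step has a barrier that comes to 42.3 kcal/mol in free energy (harmonic, 1 M) above the reactant at its lowest located minimum at ωB97M-V/def2-TZVP//B3LYP-D3(BJ)/def2-SVP in the gas phase. With the low-mode treatment it has a barrier that comes to 42.1 kcal/mol in free energy (low modes after Grimme, 1 M) above the reactant at its lowest located minimum at ωB97M-V/def2-TZVP//B3LYP-D3(BJ)/def2-SVP in the gas phase.

From where is the count taken? One molecule rearranges here, so there are no partners to separate. The path itself begins at a minimum of its own, and counting from that point the step has a barrier that comes to 43.7 kcal/mol in electronic energy above the minimum at the reactant end of the path at ωB97M-V/def2-TZVP//B3LYP-D3(BJ)/def2-SVP in the gas phase.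

Where does the step lead? The path ends with a reaction energy that comes to -11.8 kcal/mol in electronic energy between the minima at the two ends of the path at B3LYP-D3(BJ)/def2-SVP in the gas phase. The step also shows a reaction energy that comes to -12.4 kcal/mol in electronic energy between the minima at the two ends of the path at ωB97M-V/def2-TZVP//B3LYP-D3(BJ)/def2-SVP in the gas phase.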